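Groups at the reacting atoms, straight from the drawing: `C[C:4](=O)[N:6](C)/[C:8](C)=[N:7]/C1CC1>>C[C:4](=O)[N:7](C1CC1)/[C:8](C)=[N:6]/C`. The step drawn here, read from left to right, is a 1,3-shift of an acyl group between the two nitrogens of an amidine.

In the reactant, C4 is the carbonyl carbon of an acetyl group: it holds a methyl group and a double-bonded oxygen, and its third partner is N6. N6 also carries a methyl group and is singly bonded to C8. C8 bears a methyl group of its own and is double-bonded to N7, and N7 has a cyclopropyl group as its other substituent. Neither nitrogen bears a hydrogen. Read across the arrow, C4-N7 forms and C4-N6 breaks: C4 passes from N6 to N7. N6-C8 rises to a double bond, and C8-N7 drops to a single bond. In the product N7 has three carbon partners, C4, C8 and the cyclopropyl carbon, and N6 has two, C8 and its methyl carbon.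

All barriers rest on electronic energies from B3LYP-D3(BJ)/def2-SVP; a solvent model enters by single points alone, on the geometries optimised in the gas phase; every barrier is taken from the reactant at its lowest located minimum. From the gas phase to a conductor-like polarizable continuum model of toluene this step's barrier goes from 31.0 kcal/mol to 29.6 kcal/mol; the shift with the change of medium is -1.4 kcal/mol. Looking at all 86 counted steps of this class, the shift of the barrier has -1.1 kcal/mol as its median and -2.0 kcal/mol to -0.4 kcal/mol as the span of eight in ten; this step is one of the counted; it lies within that span. When a further step of the class is taken up, take 1.1 kcal/mol off its barrier in the gas phase to estimate the one in the conductor-like model of toluene; the margin that goes with the estimate is 0.9 kcal/mol, the span's greatest distance from the median; the margin takes up the spread of the shift: how near a continuum model comes to a real solvent is another matter; the margin of this class is larger than half of its median shift (0.9 kcal/mol against 1.1 kcal/mol): in eight of ten counted steps the barrier shifts the same way, by -2.0 kcal/mol at one end and -0.4 kcal/mol at the other. Worked through for this step, 31.0 kcal/mol less 1.1 kcal/mol equals 29.9 kcal/mol; the calculation in the conductor-like model of toluene gives 29.6 kcal/mol, and that leaves 0.3 kcal/mol, inside the margin; had nothing been taken off, 1.4 kcal/mol would lie between the two.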